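Which bonds have to be made and broken in `c1ccc(C[C@H:6]([CH:9]=[CH2:8])[O:4][C:5]#[N:2])cc1>>c1ccc(C/[CH:6]=[CH:9]\[CH2:8][N:2]=[C:5]=[O:4])cc1`?

As drawn, from left to right, this step is a [3,3]-sigmatropic rearrangement of an allylic cyanate or thiocyanate to an isocyanate or isothiocyanate. N2-C8 forms and O4-C6 breaks.

What are the two molecules? The reactant `[CH2:8]=[CH:9][C@@H:6](Cc1ccccc1)[O:4][C:5]#[N:2]` is a cyanate: O4 joins C6 to C5, and C5 carries N2 by a triple bond. The product `[O:4]=[C:5]=[N:2][CH2:8]/[CH:9]=[CH:6]\Cc1ccccc1` is an isocyanate, in which N2 is bonded to C8 and to C5, and C5 is bonded to O4.

What sits at the reacting atoms? In the reactant C6 bears one hydrogen and a benzyl group beside O4 and C9, and it is a stereocentre as drawn. C8 is the methylene end of the vinyl group.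

Which drawn bond orders change? C6-C9 rises to a double bond, with the benzyl group and C8 cis across it. C9-C8 drops to a single bond. C5-O4 rises to a double bond. N2-C5, triple in the reactant, is double in the product.

What shape do the reacting atoms take at the saddle point? There they form a ring of six atoms.

One level serves throughout, B3LYP-D3(BJ)/def2-SVP, and the energies are electronic; as its zero a barrier has the reactant at its lowest located minimum; the geometries are those optimised in the gas phase, and a solvent model enters by single-point energies on them.

In a conductor-like polarizable continuum model of acetonitrile this step's barrier is 13.0 kcal/mol; in the SMD (solvation model based on density) continuum model of acetonitrile it is 12.2 kcal/mol, a shift of -0.8 kcal/mol with the change of model.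

In the class as counted, 384 steps, the median shift of the barrier is -0.7 kcal/mol; eight of ten lie between -1.3 kcal/mol and -0.3 kcal/mol; this step belongs to those counted and lies within that span.

With a further step of the class in view, take 0.7 kcal/mol off its barrier in the conductor-like model of acetonitrile to estimate the one in the SMD model of acetonitrile; the margin that goes with the estimate is 0.6 kcal/mol (so far does the span reach from its median); no error of a continuum model is in that margin, only the spread of the shift; with 0.6 kcal/mol of margin on 0.7 kcal/mol, eight cases of ten share the sign of the shift, while its size runs from -1.3 kcal/mol to -0.3 kcal/mol.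

Carried out on this step, the rule gives 13.0 kcal/mol less 0.7 kcal/mol, that is 12.3 kcal/mol; in the SMD model of acetonitrile the calculation finds 12.2 kcal/mol, and that leaves 0.1 kcal/mol, inside the margin; had nothing been taken off, 0.8 kcal/mol would lie between the two.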